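`C[C:2]1=[C:3](C(F)(F)F)[C:5](=[O:6])[C:9](=[O:4])[O:1]1`

Both reactants are five-membered rings built from O1, C2, C3, C5 and C9. C2 carries a methyl group, C5 and C9 are adjacent carbonyl carbons, and C9 is bonded to the ring oxygen O1. The trifluoromethyl member `C[C:2]1=[C:3](C(F)(F)F)[C:5](=[O:6])[C:9](=[O:4])[O:1]1` and the nitro member `C[C:2]1=[C:3]([N+](=O)[O-])[C:5](=[O:6])[C:9](=[O:4])[O:1]1` differ only in the group on C3. The step for the first of them is `C[C:2]1=[C:3](C(F)(F)F)[C:5](=[O:6])[C:9](=[O:4])[O:1]1>>C[C:2]([C:3](C(F)(F)F)=[C:5]=[O:6])=[O:1].[C-:9]#[O+:4]`. O1-C9 and C9-C5 break, and C9 leaves with O4 as carbon monoxide. C5-C3 rises to a double bond, C3-C2 drops to a single bond, O1-C2 rises to a double bond and C9-O4 rises to a triple bond, and the ring is open, with a ketene at C5. The varied group stands on C3. That atom belongs to neither breaking bond, sits next to C5, and has both of its ring bonds changing order.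

From these structures the forecaster reasoned that the nitro group would be conjugated with the double bond between C2 and C3 and with the lone pair of O1. It reasoned that this push-pull arrangement would hold the closed ring down and that the transition state would partly lose it. The nitro group should also resist the flow of electron density through C2 and C3 onto C5. The trifluoromethyl group was expected to give the closed ring less stabilization and to leave that flow undisturbed. The forecaster concluded that the trifluoromethyl member would have the lower barrier and that the nitro member would stand above it by a definite gap.

Unless something else is named, an energy here is an electronic energy at ωB97M-V/def2-TZVP on geometries from B3LYP-D3(BJ)/def2-SVP in the gas phase, and a barrier is counted from the reactant at its lowest located minimum. The blind forecast that the trifluoromethyl member would have the lower barrier does not hold: the barrier in electronic energy above the reactant at its lowest located minimum at ωB97M-V/def2-TZVP//B3LYP-D3(BJ)/def2-SVP in the gas phase for the nitro member, 26.5 kcal/mol, is lower than that for the trifluoromethyl member, 27.7 kcal/mol. On the size of the gap, the blind forecast of 2.0 kcal/mol for the gap by which the trifluoromethyl member would lie below the other, both barriers taken in electronic energy above the reactant at its lowest located minimum at ωB97M-V/def2-TZVP//B3LYP-D3(BJ)/def2-SVP in the gas phase, came out 3.2 kcal/mol too large. Passing from the trifluoromethyl group to the nitro group on C3 in the calculation, the barrier in electronic energy above the reactant at its lowest located minimum at ωB97M-V/def2-TZVP//B3LYP-D3(BJ)/def2-SVP in the gas phase of the nitro member lies 1.2 kcal/mol below that of the trifluoromethyl member.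

For the transition states, the bond orders are of Wiberg's kind, in the IAO basis and the charges are IAO charges, at B3LYP-D3(BJ)/def2-SVP. How far have O1-C9 and C9-C5 come in each member, and what charge sits on O1, C9 and C5? The two members are about the same in the share of its change in bond order that O1-C9 has made, the share of its change in bond order that C9-C5 has made, the charge on O1, the charge on C9 and the charge on C5, all at the transition state. On the position along the path, the transition state is late in both members. The step ends at the open ketene and carbon monoxide, and there the reaction energy in electronic energy between the separate, relaxed molecules of the two sides at ωB97M-V/def2-TZVP//B3LYP-D3(BJ)/def2-SVP in the gas phase for the nitro member, 12.1 kcal/mol, is lower than that for the trifluoromethyl member, 13.9 kcal/mol. Back at the level used for the geometries, the barrier in electronic energy above the reactant at its lowest located minimum at B3LYP-D3(BJ)/def2-SVP in the gas phase for the trifluoromethyl member, 28.3 kcal/mol, and that for the nitro member, 27.3 kcal/mol, are about the same.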